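The diene `[CH2:7]=[CH:1][C:8](=[CH2:2])F` carries a fluorine on C8, one of its two inner carbons; C1 is the other, and C7 and C2 are the methylene ends. In the quinone `O=C1[CH:6]=[CH:5]C(=O)C(Cl)=C1` the reacting carbons C5 and C6 each bear one hydrogen and each sit next to a carbonyl group, while the chlorine stands on the other ring double bond.

Which bonds must change? C7-C6 forms and C2-C5 forms. C7-C1, C8-C2 and C6-C5 each drop to a single bond, and C1-C8 rises to a double bond. The reacting atoms make a ring of six at the transition state, which is endo, and the product is `O=C1C(Cl)=CC(=O)[C@@H]2CC=C(F)C[C@H]12`.

How high would one place the barrier from the structures alone? The forecaster reasoned that both carbonyl groups draw electron density from the attacked double bond and that the chlorine helps further. It thought that the fluorine would change the diene only slightly. The forecaster expected the loss of diene conjugation and the need for the s-cis form to add to the climb.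

And the reaction energy? The forecaster reasoned that two sigma bonds replace two pi bonds, so energy should be released. It thought that the quinone would give up some conjugation of its carbonyl groups, so the release should be reduced.

For the energies, the level is ωB97M-V/def2-TZVP//B3LYP-D3(BJ)/def2-SVP in the gas phase and the energies are given in electronic energy, unless something else is named; a barrier is counted from the separated molecules. The saddle point then stands at a barrier in electronic energy above the separated molecules at ωB97M-V/def2-TZVP//B3LYP-D3(BJ)/def2-SVP in the gas phase that comes to 14.6 kcal/mol. On this climb, the blind forecast of 21.0 kcal/mol for the barrier in electronic energy above the separated molecules at ωB97M-V/def2-TZVP//B3LYP-D3(BJ)/def2-SVP in the gas phase was 6.4 kcal/mol too high.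

Across the whole step the calculation finds a -44.9 kcal/mol reaction energy in electronic energy between the separate, relaxed molecules of the two sides at ωB97M-V/def2-TZVP//B3LYP-D3(BJ)/def2-SVP in the gas phase. The blind forecast of -27.0 kcal/mol for the reaction energy in electronic energy between the separate, relaxed molecules of the two sides at ωB97M-V/def2-TZVP//B3LYP-D3(BJ)/def2-SVP in the gas phase was 17.9 kcal/mol too high.

From where else can the count start? The two partners form a complex, and from it the same saddle point has a barrier in electronic energy above the complex of the two partners at ωB97M-V/def2-TZVP//B3LYP-D3(BJ)/def2-SVP in the gas phase that comes to 17.8 kcal/mol.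

What do other levels make of the same geometries? Side by side, the barrier in electronic energy above the separated molecules in the gas phase, always with the saddle point and the minima on both sides as optimised at B3LYP-D3(BJ)/def2-SVP, comes to 7.9 kcal/mol at B3LYP-D3(BJ)/def2-SVP, 13.7 kcal/mol at ωB97X-D/6-311+G(d,p), 12.1 kcal/mol at ωB97X-D/def2-SVP, 15.8 kcal/mol at ωB97X-D/def2-TZVP and 14.6 kcal/mol at ωB97M-V/def2-TZVP.

A surrounding medium comes last. For acetonitrile, going from the gas phase to the SMD (solvation model based on density) continuum model of acetonitrile at B3LYP-D3(BJ)/def2-SVP, in electronic energy, lowers the barrier, counted from the separated molecules, by 1.7 kcal/mol. For toluene, going from the gas phase to the SMD (solvation model based on density) continuum model of toluene at B3LYP-D3(BJ)/def2-SVP, in electronic energy, moves the barrier, counted from the separated molecules, by 0.1 kcal/mol, which counts as about the same.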